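`CCC/[C:6](C)=[S+:4]/[O-:7].C[C:3]#[CH:2]`

Two bonds have to be made here, and none of the bonds drawn has to break outright. C6-C2 forms and O7-C3 forms. C6-S4 drops to a single bond, and C2-C3 drops to a double bond. S4-O7 is drawn as a single bond on both sides of the arrow, between a sulfur with a formal positive charge and an oxygen with a formal negative charge on the left, and between two uncharged atoms on the right. The whole reaction is `CCC/[C:6](C)=[S+:4]/[O-:7].C[C:3]#[CH:2]>>CCC[C@:6]1(C)[S:4][O:7][C:3](C)=[CH:2]1`.

The first partner is `CCC/[C:6](C)=[S+:4]/[O-:7]`. Its reacting part is the chain of C6, S4 and O7. C6 carries two carbon groups, a methyl group and a propyl group, and no hydrogen. S4 is bonded to C6 and O7 and to nothing else. As drawn, the propyl group stands trans to O7 and the methyl group cis to it. The second partner is propyne, `C[C:3]#[CH:2]`. Its two triply bonded carbons differ in what they carry: C3 bears a methyl group and C2 bears one hydrogen.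

The product, `CCC[C@:6]1(C)[S:4][O:7][C:3](C)=[CH:2]1`, is a neutral five-membered ring, whose atoms run C6, S4, O7, C3, C2 and back to C6. Sulfur and oxygen are neighbours in this ring. C6 is a saturated ring carbon between S4 and C2; it still bears the methyl and propyl groups and is drawn with a defined configuration. C3 stands between O7 and C2 and still bears its methyl group, and C2 still bears its hydrogen.

As drawn, this reaction is a 1,3-dipolar cycloaddition of a sulfine (a thiocarbonyl oxide) to an alkyne; a card of that class is counted over 43 such reactions that we have computed ourselves, each with a path that joins its two ends; all of them are computed here along the path that bonds the substituted carbon of the alkyne to the oxygen end of the dipole, and vary in the group trans to the oxygen on the thiocarbonyl S-oxide's methyl-bearing carbon and in the group on the triple bond. Energies are electronic energies at ωB97M-V/def2-TZVP//B3LYP-D3(BJ)/def2-SVP in the gas phase; a barrier counts from the separated molecules. The card's barriers have a median of 21.2 kcal/mol; eight of ten lie between 18.5 kcal/mol and 23.8 kcal/mol. As an estimate for a member left out, the median of the others has a mean absolute error of 1.7 kcal/mol; for 60% of the members it lies within two kcal/mol. Made without this reaction, the estimate is 21.0 kcal/mol. The barrier from the calculation itself is 24.1 kcal/mol. That lies over the upper end of the span of the card's middle eight tenths. At 3.1 kcal/mol too low, the estimate's miss is larger than the card's mean error of 1.7 kcal/mol. At the saddle point, C6-C2 measures 2.06 Å to 2.26 Å in eight of ten of the card's reactions, 2.11 Å by the card's estimate and 2.15 Å in the calculation; O7-C3 measures 2.08 Å to 2.44 Å in eight of ten of the card's reactions, 2.28 Å by the card's estimate and 2.28 Å in the calculation. Judged by how far the bond changes have come, the transition state is early.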